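Which bonds have to be made and broken in `C[C:7](C)=[CH2:9].FC(F)(F)[C:8](=[O:5])[O:2][OH:6]>>C[C:7]1(C)[CH2:9][O:6]1.FC(F)(F)[C:8]([OH:5])=[O:2]`, and what does this step tell me about a further one of its kind?

As drawn, from left to right, this step is an epoxidation of an alkene by a peracid (the Prilezhaev reaction).

Start with the bonds, then. C9-O6, C7-O6 and H6-O5 are new on the product side; O6-H6 and O6-O2 are gone. Both new carbon-oxygen bonds end on O6, the oxygen that leaves O2, and H6 passes from that same oxygen to O5, the carbonyl oxygen of the peracid.

Now the molecules that carry those atoms. On the left, the alkene is isobutene: C7 carries two methyl groups and a double bond to C9, and C9 carries two hydrogens. The peracid is trifluoroperacetic acid: C8 carries a trifluoromethyl group, a double bond to O5 and a single bond to O2, and O2 is joined to O6, which holds H6.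

On the right, one molecule is the epoxide, with two methyl groups on C7, and C9-C7 drops to a single bond. Its ring has three members, two carbons and one oxygen. The other molecule is trifluoroacetic acid, where O2-C8 rises to a double bond and C8-O5 drops to a single bond.

The energies are electronic, in the gas phase; reaction energies are differences between the separate, relaxed molecules of the two sides; both levels are run on one set of geometries, from B3LYP-D3(BJ)/def2-SVP.

From M06-2X/def2-TZVP to ωB97M-V/def2-TZVP this step's reaction energy goes from -57.8 kcal/mol to -54.4 kcal/mol: a shift of +3.4 kcal/mol.

Among the 503 steps counted for this class, the median shift is +3.1 kcal/mol, with eight of ten between +2.5 kcal/mol and +3.8 kcal/mol; among those counted, this step lies inside that span.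

For a further step in this class, add 3.1 kcal/mol to the value at M06-2X/def2-TZVP, and the result estimates its reaction energy at ωB97M-V/def2-TZVP, allowing 0.7 kcal/mol, as far as that span reaches from the median; such a margin covers the move from one level to the other and says nothing of the error left at the second.

Worked on this step, -57.8 kcal/mol plus 3.1 kcal/mol makes -54.7 kcal/mol; the calculation at ωB97M-V/def2-TZVP has -54.4 kcal/mol, 0.3 kcal/mol away, inside the margin.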